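Question: which bonds change when the substrate, the isobutyryl pyrrolidinopyridinium and the acetate react in this step, what does the transition state look like, and what is the barrier?

As drawn, the step is `CCCCC[C@H](O)C#CC[OH:8].CC(C)[C:2](=O)[n+:9]1ccc(N2CCCC2)cc1.C[C:7](=O)[O-:3]>>CCCCC[C@H](O)C#CC[O:8][C:2](=O)C(C)C.C[C:7](=O)[OH:3].c1c[n:9]ccc1N1CCCC1`. In the substrate, O8 sits on a methylene group next to the carbon-carbon triple bond and carries H8. A second hydroxyl group stands on the stereocentre on the other side of the triple bond, and it bears no label. C2 is a carbonyl carbon with an isopropyl group on it, and it is bonded to N9. N9 is the ring nitrogen of the pyridinium ion and carries the formal positive charge, and a pyrrolidine ring stands on the ring carbon opposite N9. In the acetate, O3 is bonded to C7 and carries the formal negative charge.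

O8-C2 and H8-O3 form, and C2-N9 and O8-H8 break. In the products, O8 carries the isobutyryl group, the former H8 sits on O3, and N9 is a neutral ring nitrogen. The drawing shows an acyl transfer from an acyl pyridinium ion to an alcohol, with a carboxylate taking the proton. Throughout, the Wiberg bond orders stem from GFN2-xTB.

What are the bonds that break like in the reactant? The optimised structure shows C2-N9 at 1.47 Å in the path's first minimum and O8-H8 measuring 0.99 Å at the path's start.

At the transition state, is H8 closer to O8 or to O3, and how firmly is C2 bound to each of its two partners? The saddle point shows 1.96 Å for O8-C2 and 1.32 Å for H8-O3 and 1.54 Å for C2-N9 and 1.12 Å for O8-H8. For the new bonds the calculation finds a bond order of 0.31 for O8-C2 and a bond order of 0.31 for H8-O3. The bonds that break come with a bond order of 0.81 for C2-N9 and a bond order of 0.53 for O8-H8. In the acetate part, the computed structure has a bond order of 1.31 for C7-O3. On the product side, the new bonds appear as O8-C2 measuring 1.36 Å at the product end of the path and H8-O3 measuring 0.98 Å at the product end of the path.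

How large is the barrier, and where does the step finish? Behind coordinates and energies stands a neural network potential named OrbMol v2. The potential imitates ωB97M-V with def2-TZVPD. A small network taught on like steps at the potential's target DFT level adjusted the electronic energies and left the geometries unchanged. For the energies, barriers count from the minimum at the start of the path, as gas-phase electronic energy; in that minimum the molecules form a single complex. The calculation shows a 9.2 kcal/mol barrier. The step finishes with a reaction energy that comes to -17.5 kcal/mol, between the minima at either end, the products staying together as one complex. The barrier is counted from a single arrangement and conformer of the partners, and a lower one is not ruled out. Zero-point energy is not part of the electronic energies, and a hydrogen moves in this step. The path ends with the pyridine off the carbon, and a shallow adduct in between cannot be ruled out at the reference level.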